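How far along its path does the saddle point of this step lie, and where does that place the step among others of its class?

The groups at the reacting atoms can be read off the reaction as drawn, `C/[N+:5]([CH2-:2])=[CH:6]\C#N.CC(=O)O[CH:4]=[CH2:3]>>CC(=O)O[C@@H:4]1[CH2:2][N:5](C)[C@H:6](C#N)[CH2:3]1`: a methyl group sits on N5, a cyano group on C6 and the oxygen of an ester group on C4, while C2 and C3 are methylene ends. As drawn, from left to right, this step is a 1,3-dipolar cycloaddition of an azomethine ylide to an alkene.

On the left stands `[CH2-:2]/[N+:5](C)=[CH:6]/C#N`, in which N5 bears a formal positive charge and C2 a formal negative charge. N5 is joined to three atoms: to C2 and to the methyl carbon by single bonds, and to C6 by a double bond. C2 carries two hydrogens. C6 carries one hydrogen and the cyano group, whose carbon is bonded directly to C6. Beside it stands `[CH2:3]=[CH:4]OC(C)=O`, in which C3 and C4 are joined by a double bond. C3 is the terminal carbon and carries two hydrogens. C4 carries one hydrogen and the ester oxygen, so the carbonyl group of the ester stands one atom away from C4.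

Comparing the two sides gives the bonds that change. Two carbon-carbon bonds form. C6-C3 forms between the carbon with the cyano group and the terminal carbon of the alkene. C2-C4 forms between the methylene end of the ylide and the carbon with the ester oxygen. C3-C4 and N5-C6 each drop to a single bond. No bond breaks as drawn, and the ester group, the cyano group and the methyl group pass into the product intact.

The product `CC(=O)O[C@H:4]1[CH2:3][C@@H:6](C#N)[N:5](C)[CH2:2]1` is a saturated ring of five atoms, four carbons and one nitrogen. Going round it from N5, one meets C2, C4, C3 and C6, and then N5 again. N5 and C2 have no formal charge there. The cyano group stands on C6, directly beside the ring nitrogen. The ester oxygen stands on C4, with C2 between that carbon and N5. The methylene carbon C3 lies between C4 and C6, the two stereocentres of the product as drawn. The transition state of this step has the endo shape.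

How far a bond has come means the share that it has made of its change in Wiberg bond order between the path's two ends; energies are electronic, at B3LYP-D3(BJ)/def2-SVP, in the gas phase, counted from the complex of the two partners. The barrier comes to 5.8 kcal/mol, the reaction energy to -46.4 kcal/mol. The saddle point in numbers: C6-C3 2.45 Å (bond order 0.26) and C2-C4 2.30 Å (bond order 0.31). There the two forming bonds have come 28% of their way on the mean; in its class, 258 steps computed alike, the median is 27% and eight of ten lie between 20% and 30%: this step lies inside that span. These steps split at their median reaction energy, -43.0 kcal/mol: the more downhill half has its saddle points at a median of 26%, the other half at 27%: within a point of each other: in this class the two halves do not part; this step is of the more downhill half. Taken class by class, 87 classes computed alike: the classes' saddle points lie at a median of 27% in the third with the most downhill median reaction energies (-107.9 kcal/mol to -31.5 kcal/mol), 39% in the middle third, 51% in the third at the uphill end (-9.5 kcal/mol to +39.7 kcal/mol); this step's class, at -43.0 kcal/mol, belongs to the first third; for related steps textbooks know this direction, the more downhill the earlier the saddle point, as the Hammond postulate. Within 7 points of the median of this step's class: there lie eight of ten or more of its steps, and so much a next step of the class has to allow for. For steps of this kind the more reliable ωB97M-V/def2-TZVP puts the reaction energy about 9 kcal/mol lower than B3LYP-D3(BJ)/def2-SVP does, which would make it about -55 kcal/mol for this step. At ωB97M-V/def2-TZVP the median reaction energy for this step's class would be about -52 kcal/mol in place of -43.0 kcal/mol.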